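In the reactants of `CC(C)(C)O[C@@:3](Oc1ccccc1)([N@@H+:4](Cc1c[nH]c2c(O)ncnc12)[C@H](CO)CCNc1c(O)c(=O)c1=O)[O-:11].[nH:2]1cccc[c:9]1=[O:7]>>[OH:11][C@@:3](OC(C)(C)C)([N:4](Cc1c[nH]c2c(ncnc21)O)[C@@H](CCNc1c(c(c1O)=O)=O)CO)Oc1ccccc1.c1ccc[c:9]([n:2]1)[OH:7]`, C3 bears four heteroatoms: the oxygen of a tert-butoxy group, the oxygen of a phenoxy group, O11 with a formal negative charge, and N4 with a formal positive charge. N4 holds H4 and two carbon substituents: a methylene link to a fused pair of nitrogen-containing rings, and a branched chain that bears a hydroxyl group. The two formally charged atoms of the substrate are thus both neighbours of C3. In the pyridone, N2 holds H2, and its ring neighbour C9 holds O7 by a drawn double bond.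

Comparing the two sides of the drawing, O11-H2 and H4-O7 form, while N4-H4 and N2-H2 break. H2 sits on N2 in the reactants and on O11 in the products; H4 sits on N4 in the reactants and on O7 in the products. The change drawn is a proton relay via 2-pyridone which converts a zwitterionic tetrahedral adduct into the neutral form.

Of the two breaking bonds, which is the longer at the transition state? And of the two forming bonds? In the reactants, the bonds that break show N4-H4 measuring 1.05 Å at the reactant end and an N2-H2 distance of 1.04 Å at the reactant end of the path. Across the breaking pair, N4-H4 at the saddle point, 1.45 Å, is longer than N2-H2, 1.17 Å. Across the forming pair, O11-H2 at the transition state, 1.32 Å, is longer than H4-O7, 1.10 Å. In the products, the new bonds show O11-H2 at 1.00 Å at the product end and an H4-O7 distance of 1.00 Å at the end of the path.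

GFN2-xTB provided the Wiberg bond orders. What do these say of the same four bonds at the saddle point? The breaking pair shows a bond order of 0.26 for N4-H4 at the transition state and a bond order of 0.56 for N2-H2. The forming pair shows a bond order of 0.31 for O11-H2 and a bond order of 0.59 for H4-O7. O11 and O7 each have a bond to carbon as well, and the saddle point has a bond order of 1.17 for C3-O11 and a bond order of 1.26 for O7-C9.

How high is this saddle point, and where do the products stand? A neural network potential named OrbMol v2 produced energies and coordinates. For the energies, counting starts at the starting minimum, in gas-phase electronic energy, unless said otherwise; at the reactant end the molecules form one complex. The calculation shows a barrier of 7.4 kcal/mol. For the step as a whole, it finds a reaction energy that comes to 1.7 kcal/mol from start to end of the path, the products lying together as one complex. The path began from a single initial conformer. The potential was trained to match ωB97M-V in def2-TZVPD. To agree with DFT on similar steps, the energy of the saddle point was lowered by three tenths of a kcal/mol.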